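Study note, read off the drawing. The reactant `COC(=O)c1cc[c:7]([N:8]=[N+:6]=[N-:1])[n:5]n1` has an azide chain on ring carbon C7, running N8, N6, N1, and the methyl ester group stands across the six-membered ring from C7. That ring is a pyridazine, with N5 as the ring nitrogen one bond from C7. The product is `COC(=O)c1cc[c:7]2[n:8][n:6][n:1][n:5]2n1`, a fused pair of rings, one six-membered and one five-membered.

The step drawn here, read from left to right, is an azide-tetrazole ring closure.

On the reactant side, the chain end N1 carries a formal negative charge and N6 a formal positive charge. One new bond appears on the product side: N5-N1 forms, joining the chain end to the ring nitrogen. As drawn, the step breaks no bond between two atoms, and the two sides are isomers. C7-N8, drawn single in the reactant, gains double-bond character in the product. The formal charges on N6 and N1 are gone in the product, which is drawn with none. C7 and N5 are the two atoms shared by both rings, and the five-membered ring holds C7, N8, N6, N1 and N5: one carbon and four nitrogens.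

Energies, geometries and harmonic frequencies alike come from B3LYP-D3(BJ)/def2-SVP, gas phase; both reaction energies are taken between the reactant and the product, each at its lowest located minimum, the reactant side's energy being taken off the product side's; in this class one molecule becomes another. A correction of +1.4 kcal/mol leads from this step's reaction energy of -4.1 kcal/mol in electronic energy to -2.7 kcal/mol with zero-point energy. Zero-point energy is what vibrations hold even at absolute zero; as many molecules leave as entered, and what changes is how stiff the vibrations are. Taking every class together, over 14,077 computed steps in which one molecule becomes another, none larger than 26 non-hydrogen atoms, 0.0 kcal/mol is the median correction, and from -0.9 kcal/mol to +1.8 kcal/mol lie four in five; so a step of no known class is estimated by its electronic reaction energy unchanged, with 1.8 kcal/mol as the margin. In this class by itself 401 steps are counted: a median correction of +1.0 kcal/mol, with four in five from +0.9 kcal/mol to +1.7 kcal/mol; the step told here stands inside that range. Knowing the class sharpens the estimate: add 1.0 kcal/mol to the electronic reaction energy of a further step to reach the one with zero-point energy, margin 0.7 kcal/mol, as far as that range reaches from the median; a margin here is on the correction alone, not on the reaction energy's own accuracy. On this step the coarser rule adds nothing: -4.1 kcal/mol against -2.7 kcal/mol computed, 1.4 kcal/mol apart, inside the coarser rule's margin of 1.8 kcal/mol. By the class's rule the estimate is -4.1 kcal/mol plus 1.0 kcal/mol, or -3.1 kcal/mol: a gap of 0.4 kcal/mol to the computed -2.7 kcal/mol, inside that rule's margin of 0.7 kcal/mol; here the class's rule comes nearer.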